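The groups next to the metal come first in answering your question about this step: `[RhH:4]<-1(<-[C-]#[O+])(<-[P:1](C(C)(C)C)(C(C)(C)C)C(C)(C)C)(<-[C-:6]#[O+])<-[CH:5](=[CH2:3]1)Cn1c2ncnc(c2cn1)SCc1ccccc1>>[Rh:4](<-[C-]#[O+])([C@H:5]([CH3:3])Cn1c2c(c(SCc3ccccc3)ncn2)cn1)(<-[C-:6]#[O+])<-[P:1](C(C)(C)C)(C(C)(C)C)C(C)(C)C` In the starting complex Rh4 holds tri-tert-butylphosphine and two carbon monoxide ligands. H4 also sits on Rh4, and the alkene holds on side-on through C3 and C5, with a methylene arm on C5 leading to a ring nitrogen of a pyrazolopyrimidine that carries a benzylthio group. What happens here is an insertion of an alkene into a rhodium-hydrogen bond that gives the branched alkyl. By the drawing, C3-H4 forms, and Rh4-H4 and Rh4-C3 break. At the start the alkene lies across the line from Rh4 to H4, so its turn is part of the climb. Both energies and geometries stem from a neural network potential named OrbMol v2.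

The forecaster, who saw the drawing, the type of step and a note on the start and no number, pictured a crowded hydride with H4 roughly axial and the alkene lying in the equatorial plane, and reasoned that the alkene had to turn and tip until C3 came up to H4 while the carbonyl ligands bent away. That turn, it judged, gave up some of the strong electron flow from metal into alkene at that site, and this loss made up much of the climb. It saw C3, the terminal carbon, taking the hydrogen while C5 stayed on the metal, and it thought the large phosphine and the heteroaryl arm beside C5 made this orientation costly, though the same bulk already strained the start and eased on the way to an alkyl with fewer groups on the metal. It reckoned the electron-withdrawing nitrogen substituent made the alkene a better acceptor, held a little more tightly and polarised, which partly offset that cost. It also held that the carbonyl ligands kept the hydride only moderately nucleophilic, yet hydride migration stayed easy, as the spherical orbital of hydrogen bonds in several directions at once. It therefore settled on a modest barrier, above that of a simple unhindered alkene, and a compact saddle point with the hydrogen still well attached to the metal, Rh4-H4 stretched only slightly and the new bond to C3 still far from finished.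

Here is what the calculation found. OrbMol v2 approximates ωB97M-V/def2-TZVPD, and a small network trained at this level on similar steps corrected the electronic energies. Forms with the ligands rearranged were not computed. Gas-phase electronic energy is meant, counted from the starting minimum. The step climbs over a barrier that comes to 17.6 kcal/mol. The barrier is that of one initial conformer. The guess for the barrier, 11.5 kcal/mol, ended up 6.1 kcal/mol too low. The end minus the start comes to -0.7 kcal/mol, and the two count as level. Electronic energies hold no zero-point energy, while a hydrogen moves in this step.

Now follow the atoms around the moving hydrogen. In the starting form Rh4-H4 is 1.54 Å, at the top of the barrier 1.62 Å. On Rh4-H4 at the transition state the forecaster said 1.66 Å, which is 0.04 Å too long. C3-H4 runs from 1.53 Å at the top of the barrier to 1.09 Å in the final form. The forecast of 1.63 Å for C3-H4 at the saddle ended up 0.10 Å too long. The angle Rh4-H4-C3 is 90° at the top of the barrier. Rh4-C3 is 2.23 Å at the top of the barrier, and Rh4-C5 is 2.16 Å at the top of the barrier. In the starting form C5-C3 is 1.39 Å, at the top of the barrier 1.43 Å, in the final form 1.53 Å. The remaining contacts on the metal complete the picture. Rh4-P1 goes from 2.52 Å in the starting form to 2.45 Å at the top of the barrier. In the starting form Rh4-C6 is 1.92 Å, at the top of the barrier 1.97 Å.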